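`CC(C)(C)[N:4]=[N+:5]=[N-:2].C[C:8]#[C:3]Br>>CC(C)(C)[n:4]1[n:5][n:2][c:8](C)[c:3]1Br`

`O=S(=O)(c1ccccc1)[N:4]=[N+:5]=[N-:2].C[C:8]#[C:3]Br>>C[c:8]1[n:2][n:5][n:4](S(=O)(=O)c2ccccc2)[c:3]1Br`

The two reactions shown share their class: either one, taken from left to right as drawn, is a 1,3-dipolar cycloaddition of an azide to an alkyne.

The one change between the two structures is the group on N4: a tert-butyl group in the tert-butyl member, a phenylsulfonyl group in the phenylsulfonyl member. In the tert-butyl member N4 is bonded to a carbon that carries three methyl groups; in the phenylsulfonyl member N4 is bonded to sulfur, and the sulfur carries two oxygens and a phenyl ring. The left-hand side of each reaction has two separate molecules. One is the azide, a chain of three nitrogens running N4, N5, N2, with a formal plus charge on N5 and a formal minus charge on N2. The other is the alkyne, with a triple bond C3-C8, bromine on C3 and a methyl group on C8. The right-hand side of each reaction has one molecule, a triazole, whose five-membered ring runs N4, N5, N2, C8, C3. Two bonds are new there, N4-C3 and N2-C8, and the formal charges are gone. No bond is lost outright: N4-N5, N5-N2 and C3-C8 are ring bonds of the triazole. The changed group stands on N4 on both sides: on the left on an atom that takes up a new bond, on the right on a ring nitrogen bonded to C3, which bears the bromine.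

The four numbers rest on the structures optimised at B3LYP-D3(BJ)/def2-SVP; for both members the reaction energy is taken between the separate, relaxed molecules of the two sides, right-hand side less left-hand side; two reaction energies within 1.0 kcal/mol of each other are too close to call; otherwise the more negative one is named as the lower; gas phase and electronic energy are common to the four reaction energies.

At B3LYP-D3(BJ)/def2-SVP the tert-butyl member shows a reaction energy of -73.3 kcal/mol, the phenylsulfonyl member one of -65.6 kcal/mol: the tert-butyl member is lower in reaction energy by 7.7 kcal/mol.

For the reaction energy at B3LYP-D3(BJ)/def2-TZVP the calculation returns -65.6 kcal/mol for the tert-butyl member and -57.5 kcal/mol for the phenylsulfonyl member: the tert-butyl member is lower in reaction energy by 8.1 kcal/mol.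

On paper, the phenylsulfonyl member's reaction forwards and the tert-butyl member's backwards add up to an exchange, whose energy is the phenylsulfonyl member's reaction energy less the tert-butyl member's.

As the level changes, the tert-butyl member's reaction energy shifts by +7.7 kcal/mol, the phenylsulfonyl member's by +8.1 kcal/mol; with its sign, the difference is +7.7 kcal/mol before and +8.1 kcal/mol after the change, 0.4 kcal/mol apart.

In this class, where 697 pairs of 504 reactions are counted, by size, reaction energies shift by 8.3 kcal/mol in the median and differences change by 0.5 kcal/mol; eight in ten differences change by no more than 0.9 kcal/mol; 438 pairs can be ranked at B3LYP-D3(BJ)/def2-SVP, and at B3LYP-D3(BJ)/def2-TZVP the ranking is unchanged in 390, reversed in none and lost, as too close, in 48; this pair was itself counted for the class.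

Looking ahead to the next pair of this class, carry the difference at B3LYP-D3(BJ)/def2-SVP over unchanged; eight times out of ten the difference at B3LYP-D3(BJ)/def2-TZVP lies within 0.9 kcal/mol of that; the ranking is kept in 390 of 438 ranked pairs; one reaction energy alone shifts by 8.3 kcal/mol in the median, at least double the 0.5 kcal/mol of a difference; the 0.9 kcal/mol reflects how the differences scatter, not how accurate either level is.

The rule, applied to this pair, misses by 0.4 kcal/mol, within the 0.9 kcal/mol allowed; the ranking is the same both times: the tert-butyl member lies lower at B3LYP-D3(BJ)/def2-SVP and at B3LYP-D3(BJ)/def2-TZVP.

How often such an estimate holds was counted on some computed cases of the class; for further cases it may hold less often.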